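Start with what hangs on the reacting atoms, straight off the drawing: `Fc1ccc([N:2]=[N+:5]=[N-:1])cc1.C[C:3]#[CH:6]>>C[c:3]1[n:1][n:5][n:2](-c2ccc(F)cc2)[cH:6]1`. In the azide, N2 carries the fluorophenyl ring, N5 is the middle nitrogen with nothing else on it, and N1 is the bare end. In propyne, C3 carries the methyl group and C6 carries a hydrogen. As drawn, from left to right, this step is a 1,3-dipolar cycloaddition of an azide to an alkyne. Two bonds form, N2-C6 and N1-C3. That joins the ring-bearing nitrogen to the hydrogen-bearing carbon and the bare nitrogen to the methyl-bearing carbon. The product is a five-membered ring with the aryl group and the methyl group on it.

The forecaster judged neither partner to be activated. It reasoned that the methyl group would donate weakly and that the fluorine would largely cancel its own pull. It reasoned that the frontier orbital gap would be large in both directions. The forecaster expected the bending of the linear azide and of the alkyne to cost energy. It thought the aryl group would ease the climb slightly. For the whole step, the forecaster reasoned that two pi bonds would be traded for two sigma bonds. It expected the new triazole ring to add stabilization of its own, and it thought the fluorine would change that little.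

Now for the climb itself. Unless something else is named, barriers are counted from the separated molecules and given in electronic energy, in the gas phase, at ωB97M-V/def2-TZVP//B3LYP-D3(BJ)/def2-SVP. The calculation finds a 20.9 kcal/mol barrier above the separated molecules, in electronic energy at ωB97M-V/def2-TZVP//B3LYP-D3(BJ)/def2-SVP in the gas phase. The blind forecast of 24.5 kcal/mol for the barrier in electronic energy above the separated molecules at ωB97M-V/def2-TZVP//B3LYP-D3(BJ)/def2-SVP in the gas phase proved 3.6 kcal/mol too high.

Two partners that meet can also be taken from the complex they form. Taken from there, the same saddle point carries a 24.4 kcal/mol barrier above the complex of the two partners, in electronic energy at ωB97M-V/def2-TZVP//B3LYP-D3(BJ)/def2-SVP in the gas phase. The gap between the two starting points can also be read at the level that supplied the geometries. Counted from the complex of the two partners the barrier in electronic energy at B3LYP-D3(BJ)/def2-SVP in the gas phase is 4.9 kcal/mol higher than counted from the separated molecules. One caution: in a basis of this size each partner borrows the other's basis functions once the two are close, which lowers the complex and the transition state by a few kcal/mol against the separated molecules (basis-set superposition).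

Next question: how far does the answer move with the method? The structures stay put and only the energy recipe changes. Keeping the structures of the saddle point and of the minima on both sides as B3LYP-D3(BJ)/def2-SVP gave them, the barrier in electronic energy above the separated molecules in the gas phase is 15.2 kcal/mol at B3LYP-D3(BJ)/def2-SVP, 20.9 kcal/mol at M06-2X/6-311+G(d,p), 19.1 kcal/mol at M06-2X/6-31G(d), 19.5 kcal/mol at ωB97X-D/def2-SVP and 20.9 kcal/mol at ωB97M-V/def2-TZVP. Take the shifts one method at a time. First, set against B3LYP-D3(BJ)/def2-SVP, ωB97X-D/def2-SVP//B3LYP-D3(BJ)/def2-SVP raises the barrier, counted from the separated molecules, by 4.3 kcal/mol; both barriers are in electronic energy in the gas phase. Second, set against B3LYP-D3(BJ)/def2-SVP, M06-2X/6-31G(d)//B3LYP-D3(BJ)/def2-SVP raises the barrier, counted from the separated molecules, by 3.9 kcal/mol; both barriers are in electronic energy in the gas phase. Third, set against B3LYP-D3(BJ)/def2-SVP, M06-2X/6-311+G(d,p)//B3LYP-D3(BJ)/def2-SVP raises the barrier, counted from the separated molecules, by 5.7 kcal/mol; both barriers are in electronic energy in the gas phase.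

That leaves where the step leads. The step shows a -67.6 kcal/mol reaction energy between the minima at the two ends of the path, in electronic energy at ωB97M-V/def2-TZVP//B3LYP-D3(BJ)/def2-SVP in the gas phase. The geometry's own level gives a -65.3 kcal/mol reaction energy between the minima at the two ends of the path, in electronic energy at B3LYP-D3(BJ)/def2-SVP in the gas phase. The overall balance comes to a -71.1 kcal/mol reaction energy between the separate, relaxed molecules of the two sides, in electronic energy at ωB97M-V/def2-TZVP//B3LYP-D3(BJ)/def2-SVP in the gas phase. The blind forecast of -62.0 kcal/mol for the reaction energy in electronic energy between the separate, relaxed molecules of the two sides at ωB97M-V/def2-TZVP//B3LYP-D3(BJ)/def2-SVP in the gas phase proved 9.1 kcal/mol too high.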